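`C[Si](C)(C)[C:1]#[N+:9][O-:5].C1[CH:3]=[CH:7]1>>C[Si](C)(C)[C:1]1=[N:9][O:5][C@@H:7]2C[C@H:3]12`

`COc1ccc([C:1]#[N+:9][O-:5])cc1.C1[CH:3]=[CH:7]1>>COc1ccc([C:1]2=[N:9][O:5][C@H:7]3C[C@@H:3]23)cc1`

Read from left to right, both reactions drawn here are of one class: each is a 1,3-dipolar cycloaddition of a nitrile oxide to an alkene.

The trimethylsilyl member and the 4-methoxyphenyl member use the same alkene, cyclopropene: a three-membered carbon ring with a double bond between C3 and C7 and a methylene carbon at the third corner. They also share the reacting end of the nitrile oxide, where C1 is triple-bonded to N9 and N9 is bonded to O5. As drawn, N9 carries a formal plus charge and O5 a formal minus charge.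

Two bonds form in each reaction: C1-C3 joins the nitrile oxide carbon to one alkene carbon, and O5-C7 joins its oxygen to the other. C3-C7 drops to a single bond. C1-N9, triple in the nitrile oxide, is drawn double in the product.

The one change is the group on C1, an atom that gains a bond. In the trimethylsilyl member, C1 is bonded directly to a silicon atom bearing three methyl groups. In the 4-methoxyphenyl member, C1 is bonded directly to a benzene ring, with a methoxy group at the ring position opposite that attachment.

Each product has a five-membered ring made up of C1, N9, O5, C7 and C3. This ring shares the C3-C7 bond with the three-membered ring of the former cyclopropene.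

No lower barrier is named where the two lie within 1.0 kcal/mol; every barrier below is an electronic energy in the gas phase; the zero of both barriers is the separated molecules; both levels use one set of geometries, optimised at B3LYP-D3(BJ)/def2-SVP. The trimethylsilyl member's barrier stands at 9.9 kcal/mol and the 4-methoxyphenyl member's at 5.6 kcal/mol at B3LYP-D3(BJ)/def2-SVP: the 4-methoxyphenyl member has the lower barrier, by 4.3 kcal/mol. At B3LYP-D3(BJ)/def2-TZVP, the trimethylsilyl member has a barrier of 12.2 kcal/mol and the 4-methoxyphenyl member one of 7.9 kcal/mol; the gap is 4.3 kcal/mol, and the lower barrier is the 4-methoxyphenyl member's. The trimethylsilyl member's barrier moves by +2.3 kcal/mol from B3LYP-D3(BJ)/def2-SVP to B3LYP-D3(BJ)/def2-TZVP, the 4-methoxyphenyl member's by +2.3 kcal/mol: taken as the 4-methoxyphenyl member's barrier less the trimethylsilyl member's, the gap is -4.3 kcal/mol before the change and after, the same to the tenth. For the 781 pairs counted in this class, which 884 reactions make up, a gap moves by 0.3 kcal/mol in the median where a barrier moves by 2.8 kcal/mol (sizes alone), and by 0.7 kcal/mol or less in eight pairs of ten; counted over the 445 pairs whose gap is called at B3LYP-D3(BJ)/def2-SVP: the same order at B3LYP-D3(BJ)/def2-TZVP in 378, the other order in none, too close to call in 67; this pair is one of those counted. For a further pair of this class, take the gap at B3LYP-D3(BJ)/def2-SVP as the estimate of the gap at B3LYP-D3(BJ)/def2-TZVP, usually to within 0.7 kcal/mol; the barriers themselves move at least twice as far: 2.8 kcal/mol in the median against 0.3 kcal/mol; these numbers leave aside how near either level comes to the truth. This pair's gap moves by 0.0 kcal/mol, within the allowance of 0.7 kcal/mol; the order of the two holds, with the 4-methoxyphenyl member the lower at B3LYP-D3(BJ)/def2-SVP as at B3LYP-D3(BJ)/def2-TZVP.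

How often such an estimate holds was counted on some computed cases of the class; for further cases it may hold less often.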